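The bonds to be made and broken, named by their atom labels, stand in the reaction `Fc1cc(F)cc(C[C:5]#[CH:4])c1.C[S:3][OH:1]>>C[S@:3]([C:5](Cc1cc(F)cc(F)c1)=[CH2:4])=[O:1]`. The step drawn here, read from left to right, is a syn addition of a sulfenic acid to an alkyne over five centres, giving the vinyl sulfoxide. Two bonds form, C4-H1 and C5-S3, and one breaks, O1-H1. The first reactant is a terminal alkyne: C4 is the end carbon of the triple bond and bears one hydrogen, and C5 is the inner carbon. C5 bears a methylene group, which links the triple bond to a benzene ring. That ring carries two fluorine atoms, both meta to the methylene group. The second reactant is a small sulfenic acid: S3 has two single bonds, one to a methyl group and one to O1, and O1 bears H1. Neither reactant carries a formal charge, and none is drawn in the product. In the product, C4 is a terminal carbon bearing two hydrogens, one of them the former H1, and C5 bears S3 beside the methylene group. The triple bond between C4 and C5 is drawn there as a double bond. S3 is now a stereocentre with three substituents, the methyl group, C5 and O1, and its bond to oxygen is drawn double.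

In this class two molecules meet at the saddle point; its barriers here are measured from the separated molecules, at B3LYP-D3(BJ)/def2-SVP, on that level's own geometries and harmonic frequencies, each gas ideal at 1 atm, 298.15 K. Three terms lead from the electronic barrier to the free energy of activation: zero-point energy, thermal enthalpy, and minus the temperature times the entropy, each as a change. The correction of +12.0 kcal/mol carries this step's electronic barrier, 4.8 kcal/mol, to the barrier in free energy, 16.8 kcal/mol. By itself the entropy term is +14.0 kcal/mol: two molecules that moved freely are one unit at the saddle point, and that motion is now vibration. Four in five of 338 counted steps of the class show a correction from +9.4 kcal/mol to +12.2 kcal/mol, median +10.7 kcal/mol; this step's correction lies inside that range. Expect a further step's barrier in free energy to be its electronic barrier plus 10.7 kcal/mol, with a margin of 1.5 kcal/mol, as in at least four of five counted steps of the class. The rule's answer for this step is 15.5 kcal/mol, the calculated barrier 16.8 kcal/mol; they part by 1.3 kcal/mol: inside the margin.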